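The bonds to make and to break can be read from the labels on this reaction: `C[C:6](=O)[N:9](C)/[C:8](C)=[N:7]/C1OCCO1>>C[C:6](=O)[N:7](C1OCCO1)/[C:8](C)=[N:9]/C`. As drawn, from left to right, this step is a 1,3-shift of an acyl group between the two nitrogens of an amidine. The bond to make is C6-N7 and the bond to break is C6-N9, and both belong to one carbon, C6, the carbonyl carbon of an acetyl group. Two further bonds change in the same step: N9-C8 rises to a double bond and C8-N7 drops to a single bond.

The reactant is one neutral molecule, with no formal charge on any atom. Its amidine carbon is C8, which carries a methyl group, a single bond to N9 and a double bond to N7. N9 carries three carbons: C8, a methyl group and C6. That makes N9 the nitrogen of an amide unit as well as an amidine nitrogen. C6 carries its carbonyl oxygen and a methyl group besides N9. N7 carries C8 and one ring carbon, and neither nitrogen has a hydrogen on it. The ring carbon bears two oxygens and one hydrogen. That group is a five-membered ring: one carbon between two oxygens, closed by two methylene carbons. Along the drawn chain C6 is joined to N9, N9 to C8 and C8 to N7, so two atoms stand between C6 and N7.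

The product is a neutral isomer of the reactant, and what is new in it is the C6-N7 bond and the double bond N9-C8. N7 now bears the acetyl group, the ring and C8, all through single bonds, while N9 bears its methyl group and C8 alone. No bond of the ring changes.

In this class one molecule passes through the saddle point; level, geometries and harmonic frequencies: B3LYP-D3(BJ)/def2-SVP; an ideal gas, 298.15 K, 1 atm; barriers count from the reactant at its lowest located minimum. Added here are the changes in zero-point energy and thermal enthalpy and the entropy term, which is minus the temperature times the change in entropy. 27.4 kcal/mol in electronic energy, 26.7 kcal/mol in free energy: a correction of -0.7 kcal/mol. Over 59 counted reactions of the class: a median of -1.3 kcal/mol, -2.1 kcal/mol to -0.5 kcal/mol for four in five; here it lies inside that range. Taking 1.3 kcal/mol off the electronic barrier of each of these reactions gave the one in free energy to within 0.8 kcal/mol in at least four cases in five: the margin to keep. For this reaction the median correction gives 26.1 kcal/mol, the computed barrier 26.7 kcal/mol: a gap of 0.6 kcal/mol, inside the margin.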